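Bonds to make in `C1CC1[N+:4](=[CH2:1])[O-:9].N#CC[CH:6]=[CH2:3]>>N#CC[C@H:6]1[O:9][N:4](C2CC2)[CH2:1][CH2:3]1`: C1-C3 and O9-C6; bonds to take down: C1-N4 and C3-C6, each of which drops to a single bond. As drawn, from left to right, this step is a 1,3-dipolar cycloaddition of a nitrone to an alkene.

Left-hand partner, the nitrone. C1 is a methylene carbon, with two hydrogens and a double bond to N4. N4 carries the formal plus charge, and besides C1 it holds O9 and the cyclopropyl group. O9 is bonded to N4 alone and carries the formal minus charge. So the reacting chain of this molecule reads C1, N4, O9, with carbon at one end and oxygen at the other.

Right-hand partner, the alkene. Its double bond joins C3 and C6 at the end of the chain. C3 is the methylene end, with two hydrogens and no substituent. C6 has one hydrogen and the substituent, a methylene link that leads on to the cyano group. The link and the cyano group carry no labels, and none of their bonds is in play.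

Now the pairing of the ends, as drawn: C1, the carbon end of the nitrone, bonds to C3, the unsubstituted end of the alkene; O9 bonds to C6, the substituted end. So the carbon with the cyanomethyl arm ends up on oxygen.

New in the product is a saturated five-membered ring of N4, O9, C6, C3 and C1, and the formal charges are gone. N4 still bears the cyclopropyl group. C6 now bears O9, C3, one hydrogen and the cyanomethyl arm, which makes it a stereocentre, drawn as one configuration.

Electronic energies in the gas phase, barriers from the separated molecules; both levels on geometries from B3LYP-D3(BJ)/def2-SVP. The transition state computed for this step is the endo one; the exo one lies lower in energy. 17.2 kcal/mol at B3LYP/def2-SVP, 8.6 kcal/mol at B3LYP-D3(BJ)/def2-SVP: this step's barrier moves by -8.6 kcal/mol between the two. The 299 steps of its class computed alike show -8.6 kcal/mol in the median for that change, eight of ten between -10.1 kcal/mol and -7.3 kcal/mol: this step lies inside that span. In eight of ten or more of these steps the class's median, added to the barrier at B3LYP/def2-SVP, gave the barrier at B3LYP-D3(BJ)/def2-SVP to within 1.5 kcal/mol: on a next step of the class computed alike allow for that much. For this step too the sum came within the allowance: 8.6 kcal/mol, 0.0 kcal/mol from its barrier at B3LYP-D3(BJ)/def2-SVP.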